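Which bonds have to be made and which broken in `F[C:7]F.CN(C)C(=O)[C:8](C)=[CH2:3]>>CN(C)C(=O)[C@@:8]1(C)[C:7](F)(F)[CH2:3]1`?

Two bonds have to be made, C7-C3 and C7-C8, and none breaks; C3-C8 drops to a single bond. The step drawn here, read from left to right, is an addition of a singlet carbene to an alkene (cyclopropanation). The left side holds two molecules. One is difluorocarbene, `F[C:7]F`: its carbon, C7, carries two fluorine atoms and has no other bond. The other, `[CH2:3]=[C:8](C)C(=O)N(C)C`, is an alkene with a dimethylamide group. C3 is the methylene end of its double bond, with two hydrogens. C8 is the opposite end, and it carries a methyl group and the carbonyl carbon of the dimethylamide group. That carbonyl carbon bears an oxygen and a nitrogen, and the nitrogen bears two methyl groups. The right side holds a single molecule, `CN(C)C(=O)[C@:8]1(C)[CH2:3][C:7]1(F)F`, a cyclopropane whose ring atoms are C3, C7 and C8. In it, C7 is bonded to two fluorine atoms, to C3 and to C8. C8 has four carbon neighbours: C3, C7, the methyl carbon and the carbonyl carbon. It is a stereocentre, drawn in one configuration, and the alkene as drawn has no stereocentre.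

All energies are electronic energies in the gas phase; the two levels differ in how the energy is computed, not in the structures: the geometries are those of B3LYP-D3(BJ)/def2-SVP; a reaction energy is the difference between the separate, relaxed molecules of the two sides. From M06-2X/def2-TZVP to ωB97M-V/def2-TZVP this step's reaction energy goes from -55.3 kcal/mol to -51.9 kcal/mol; the shift is +3.4 kcal/mol. Over 153 counted steps of this class, the same change of level shifts the reaction energy by +2.9 kcal/mol in the median, by +2.3 kcal/mol to +3.4 kcal/mol in eight of ten; this step is among those counted and lies at the upper end of that span. With a further step of this class in hand, its reaction energy at M06-2X/def2-TZVP plus 2.9 kcal/mol stands for the one at ωB97M-V/def2-TZVP, allowing 0.6 kcal/mol (how far that span reaches from its median); the margin is on the shift between the two levels alone, not on how accurate either level is. For this step the rule yields -55.3 kcal/mol plus 2.9 kcal/mol, that is -52.4 kcal/mol; the value computed at ωB97M-V/def2-TZVP is -51.9 kcal/mol; the difference, 0.5 kcal/mol, is inside the margin; taken over unchanged, the value at M06-2X/def2-TZVP would lie 3.4 kcal/mol from the one at ωB97M-V/def2-TZVP.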